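Note to self on the nitro sulfone extrusion. Reactant `O=[N+]([O-])[C@@H:3]1[CH:5]=[CH:4][CH2:8][S:9]1(=O)=O`: a nitro group sits on C3, and C3 is also bonded to S9, the sulfone sulfur with its two oxygens. The other carbon on S9 is C8, a methylene. C5 and C4 carry the drawn double bond between them. The ring has five members.

What has to happen: C3-S9 and C8-S9 break, C3-C5 rises to a double bond, C4-C8 rises to a double bond, and C5-C4 drops to a single bond. That leaves the nitro diene `C=C/C=C/[N+](=O)[O-]` and sulfur dioxide `O=S=O`.

The forecaster expected the cost of cleaving two sigma bonds to be eased by the gain of conjugation and the release of a small stable molecule. It reasoned that the nitro group should lower the barrier of the parent ring. The forecaster pictured partial radical or anionic character at C3 in the transition state, and it thought the nitro group would stabilize that by delocalization. The forecaster reasoned that two carbon-sulfur sigma bonds would be traded for one extra pi bond and for stronger sulfur-oxygen bonds in free sulfur dioxide. It concluded that the reaction energy should be downhill.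

For all that follows, the level is ωB97M-V/def2-TZVP//B3LYP-D3(BJ)/def2-SVP in the gas phase and the energies are given in electronic energy, unless something else is named; a barrier is counted from the reactant at its lowest located minimum. The extrusion faces a 30.7 kcal/mol barrier in electronic energy above the reactant at its lowest located minimum at ωB97M-V/def2-TZVP//B3LYP-D3(BJ)/def2-SVP in the gas phase. The blind forecast of 28.0 kcal/mol for the barrier in electronic energy above the reactant at its lowest located minimum at ωB97M-V/def2-TZVP//B3LYP-D3(BJ)/def2-SVP in the gas phase came out 2.7 kcal/mol too low.

Same saddle point, other kinds of energy now. The first rung of the ladder gives a 28.8 kcal/mol barrier in electronic energy with zero-point energy above the reactant at its lowest located minimum at ωB97M-V/def2-TZVP//B3LYP-D3(BJ)/def2-SVP in the gas phase. The second rung gives a 29.2 kcal/mol barrier in enthalpy above the reactant at its lowest located minimum at ωB97M-V/def2-TZVP//B3LYP-D3(BJ)/def2-SVP in the gas phase. The third brings a 27.8 kcal/mol barrier in free energy (harmonic, 1 atm) above the reactant at its lowest located minimum at ωB97M-V/def2-TZVP//B3LYP-D3(BJ)/def2-SVP in the gas phase. Treating the low modes differently brings a 28.1 kcal/mol barrier in free energy (low modes after Grimme, 1 atm) above the reactant at its lowest located minimum at ωB97M-V/def2-TZVP//B3LYP-D3(BJ)/def2-SVP in the gas phase.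

The standard state of a free energy for dissolved species is a fixed reference concentration, the molar one, in place of a fixed gas pressure. On that reference the harmonic route gives a 27.8 kcal/mol barrier in free energy (harmonic, 1 M) above the reactant at its lowest located minimum at ωB97M-V/def2-TZVP//B3LYP-D3(BJ)/def2-SVP in the gas phase. The low-mode route on the same reference gives a 28.1 kcal/mol barrier in free energy (low modes after Grimme, 1 M) above the reactant at its lowest located minimum at ωB97M-V/def2-TZVP//B3LYP-D3(BJ)/def2-SVP in the gas phase.

Now the two sides of the reaction as a whole. Between them the calculation arrives at a reaction energy in electronic energy between the separate, relaxed molecules of the two sides at ωB97M-V/def2-TZVP//B3LYP-D3(BJ)/def2-SVP in the gas phase that comes to 9.1 kcal/mol. On this balance of the two sides, the blind forecast of -6.0 kcal/mol for the reaction energy in electronic energy between the separate, relaxed molecules of the two sides at ωB97M-V/def2-TZVP//B3LYP-D3(BJ)/def2-SVP in the gas phase came out 15.1 kcal/mol too low.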